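The forecaster could see two drawn molecules, the product, and the list of bonds that change. It could see no energy, no distance and no geometry of the saddle point. The reaction as drawn is `C[N:7]=[O:3].O=C1O[NH:9][C:5]1=O>>C[N:7]1[O:3][C:5](=O)C(=O)O[NH:9]1`. To fix the names, partner A is `O=[C:5]1[NH:9]OC1=O`, which bears C5 and N9, and partner B is `C[N:7]=[O:3]`, which bears O3 and N7. Partner A is a four-membered ring in which N9 sits between a ring oxygen and the carbonyl carbon C5, and C5 is joined to a second carbonyl carbon. Partner B is a nitroso compound with a methyl group on N7. In the product N7 and O3 stand between N9 and C5, so the ring has grown to six members. The bond N7-N9 forms, the bond C5-O3 forms, and the bond N9-C5 breaks.

From these drawings the forecaster reasoned that a double bond pushing itself into a single bond in one go should be electronically disfavoured. It expected the opening of the small ring and the weakness of the nitroso double bond to help somewhat, and it expected the polar match of the two molecules to help as well. The forecaster pictured N7 as the electrophilic end of the nitroso group and O3 as its nucleophilic end. It thought that N9 would offer its lone pair to N7, while O3 would add to C5. The forecaster judged that both new bonds would still be long but clearly engaged at the saddle point. It concluded that the transition state should lie midway between the two ends of the path.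

Now to what the calculation has for the same questions, starting with geometry. The four reacting atoms N7, O3, C5 and N9 form a ring at the saddle point. The optimised structure there has N7-N9 measuring 1.82 Å at the transition state, and the same contact ends as N7-N9 measuring 1.42 Å at the product end of the path. On this nitrogen-nitrogen distance, the blind forecast of 1.90 Å for N7-N9 at the transition state is 0.08 Å longer than the calculated value and counts as a hit. The other new contact comes out as C5-O3 measuring 2.01 Å, on its way to C5-O3 measuring 1.36 Å at the product end of the path. The blind forecast of 1.95 Å for C5-O3 at the transition state is 0.06 Å shorter than the calculated value and counts as a hit. The ring bond that has to go starts as N9-C5 measuring 1.42 Å at the reactant end of the path and appears as N9-C5 measuring 1.70 Å at the transition state.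

Lengths alone leave open how much bonding is in place. A word on definitions is needed here: bond orders are Wiberg bond orders in the IAO basis and charges are IAO charges, at B3LYP-D3(BJ)/def2-SVP. By that count, N7-N9 stands at 52% of its change in bond order at the transition state, and C5-O3 stands at 25% of its change in bond order. For the ring bond, N9-C5 stands at 40% of its change in bond order. Over the whole set, the three forming and breaking bonds have made 39% of their change in bond order on average. Regarding where the saddle point sits on the path, the blind forecast that the transition state would be central does not hold: the saddle point is early.

What remains is the height of the climb, and how it is paid for. The convention comes before any figure: energies are given in electronic energy at ωB97M-V/def2-TZVP//B3LYP-D3(BJ)/def2-SVP in the gas phase, unless something else is named, and a barrier is counted from the separated molecules. Splitting the climb into the cost of bending each molecule into its shape at the saddle point and what the two bent molecules get back from each other, the 23.0 kcal/mol of electronic energy to distort partner A, the 7.3 kcal/mol of electronic energy to distort partner B and the electronic interaction energy of -0.7 kcal/mol between them add up to the barrier of 29.6 kcal/mol in electronic energy above the separated molecules at B3LYP-D3(BJ)/def2-SVP in the gas phase. Between the two molecules, the electronic distortion energy of partner B at B3LYP-D3(BJ)/def2-SVP in the gas phase, 7.3 kcal/mol, is smaller than that of partner A, 23.0 kcal/mol. For the climb itself the calculation arrives at a barrier of 36.0 kcal/mol in electronic energy above the separated molecules at ωB97M-V/def2-TZVP//B3LYP-D3(BJ)/def2-SVP in the gas phase. Set against that figure, the blind forecast of 32.0 kcal/mol for the barrier in electronic energy above the separated molecules at ωB97M-V/def2-TZVP//B3LYP-D3(BJ)/def2-SVP in the gas phase lies 4.0 kcal/mol under the calculated value.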